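Notes for later, reading the groups off the drawing: `C[C@@H:9]1[CH:1]=[C:5](OC(F)(F)F)[CH2:4][N:7]=[N:3]1>>C/[CH:9]=[CH:1]/[C:5](OC(F)(F)F)=[CH2:4].[N:7]#[N:3]`.

The step drawn here, read from left to right, is a retro-Diels-Alder loss of dinitrogen from a 3,6-dihydropyridazine to a diene.

The reactant is a six-membered ring of C9, C1, C5, C4, N7 and N3. C9 is a stereocentre: it bears a methyl group and one hydrogen and is bonded to N3 and C1. C4 is a methylene carbon bonded to N7, with only its two hydrogens beyond the ring. C5 bears the trifluoromethoxy group through its oxygen and is bonded to C4. C1 carries one hydrogen and is joined to C5 by the ring's carbon-carbon double bond. N7 and N3 are joined by a double bond.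

C9-N3 breaks. C4-N7 breaks. N7-N3 rises to a triple bond, and that pair leaves as dinitrogen. C9-C1 rises to a double bond. C5-C4 rises to a double bond. C1-C5 drops to a single bond. The four carbons C4, C5, C1 and C9 make up the diene, with C4 as its methylene end and C9-C1 drawn trans. C9 is no longer a stereocentre.

Every structure stays as optimised in the gas phase; a solvent model changes the energy alone; the zero of every barrier is the reactant at its lowest located minimum; one level serves throughout, B3LYP-D3(BJ)/def2-SVP, and the energies are electronic. The barrier of this step is 9.7 kcal/mol in a conductor-like polarizable continuum model of acetonitrile, 10.2 kcal/mol in the SMD (solvation model based on density) continuum model of acetonitrile; that makes a shift of +0.5 kcal/mol. Looking at all 345 counted steps of this class, the shift of the barrier has +0.7 kcal/mol as its median and +0.5 kcal/mol to +0.9 kcal/mol as the span of eight in ten; this step is one of the counted; it lies at the lower edge of that span. As for a further step of this class, its barrier in the conductor-like model of acetonitrile plus 0.7 kcal/mol stands for the one in the SMD model of acetonitrile, plus or minus 0.2 kcal/mol, the span's greatest distance from the median; the margin is as wide as the shift scatters in the class and says nothing of a model's accuracy. This step's barrier by the rule is 9.7 kcal/mol plus 0.7 kcal/mol, which is 10.4 kcal/mol; in the SMD model of acetonitrile the calculation finds 10.2 kcal/mol, a distance of 0.2 kcal/mol, inside the margin; with nothing added the gap would be 0.5 kcal/mol.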